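Which number is the barrier of this step, when one saddle point can be quoted in several ways?

Let us begin with the structures: `C/[N+:7]([O-:1])=[CH:4]/c1ccccc1Cl.c1coc([C:3]#[CH:9])n1>>C[N:7]1[O:1][CH:9]=[C:3](c2ncco2)[C@@H:4]1c1ccccc1Cl`. In the first molecule C4 carries a hydrogen and a chlorophenyl ring and is double-bonded to N7. N7 also carries a methyl group and O1, with a positive formal charge on N7 and a negative one on O1. In the second molecule C3 carries an oxazole ring and is triple-bonded to C9, and C9 ends the chain with its one hydrogen. Two bonds form, C4-C3 and O1-C9, and the product has a ring of five atoms: C4, C3, C9, O1 and N7. C4-N7 drops to a single bond, and C3-C9 drops to a double bond. As drawn, from left to right, this step is a 1,3-dipolar cycloaddition of a nitrone to an alkyne.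

Now for your question, which opens up into three. From where is the count made? How far does the number move when the same structures are treated by other methods? What does a surrounding solvent do to it?

We need a convention before any number: unless something else is named, an energy here is an electronic energy at ωB97M-V/def2-TZVP on geometries from B3LYP-D3(BJ)/def2-SVP in the gas phase and a barrier is counted from the separated molecules. On that convention the calculation gives a 10.8 kcal/mol barrier at ωB97M-V/def2-TZVP//B3LYP-D3(BJ)/def2-SVP in the gas phase, in electronic energy, above the separated molecules.

The reactant end of the path, however, is a minimum of its own, the complex of the two partners. That second starting point comes with a 19.7 kcal/mol barrier at ωB97M-V/def2-TZVP//B3LYP-D3(BJ)/def2-SVP in the gas phase, in electronic energy, above the complex of the two partners. One saddle point stands behind both numbers. Now compare the two zeros at the level of the geometries. Counted from the complex of the two partners the barrier in electronic energy at B3LYP-D3(BJ)/def2-SVP in the gas phase is 11.4 kcal/mol higher than counted from the separated molecules. One caution: in a basis of this size each partner borrows the other's basis functions once the two are close, which lowers the complex and the transition state by a few kcal/mol against the separated molecules (basis-set superposition).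

Next comes the method. One set of structures, the saddle point and the minima on both sides as optimised at B3LYP-D3(BJ)/def2-SVP, gives a barrier in electronic energy above the separated molecules in the gas phase of 6.7 kcal/mol at B3LYP-D3(BJ)/def2-SVP, 12.1 kcal/mol at B3LYP-D3(BJ)/def2-TZVP, 12.7 kcal/mol at M06-2X/def2-TZVP, 14.6 kcal/mol at ωB97X-D/def2-TZVP and 10.8 kcal/mol at ωB97M-V/def2-TZVP. Take the level of the geometries as the reference for each comparison. One comparison keeps the functional and changes the basis set. Set against B3LYP-D3(BJ)/def2-SVP, B3LYP-D3(BJ)/def2-TZVP//B3LYP-D3(BJ)/def2-SVP raises the barrier, counted from the separated molecules, by 5.4 kcal/mol; both barriers are in electronic energy in the gas phase. Two further comparisons change the functional as well. Set against B3LYP-D3(BJ)/def2-SVP, M06-2X/def2-TZVP//B3LYP-D3(BJ)/def2-SVP raises the barrier, counted from the separated molecules, by 6.0 kcal/mol; both barriers are in electronic energy in the gas phase. Set against B3LYP-D3(BJ)/def2-SVP, ωB97X-D/def2-TZVP//B3LYP-D3(BJ)/def2-SVP raises the barrier, counted from the separated molecules, by 7.9 kcal/mol; both barriers are in electronic energy in the gas phase.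

Last comes the surrounding medium, with two solvents, each in two continuum models. For the first solvent, at B3LYP-D3(BJ)/def2-SVP, in electronic energy, a conductor-like polarizable continuum model of acetonitrile in place of the gas phase raises the barrier, counted from the separated molecules, by 2.9 kcal/mol. With the second model, at B3LYP-D3(BJ)/def2-SVP, in electronic energy, the SMD (solvation model based on density) continuum model of acetonitrile in place of the gas phase raises the barrier, counted from the separated molecules, by 2.4 kcal/mol. For the other solvent, at B3LYP-D3(BJ)/def2-SVP, in electronic energy, a conductor-like polarizable continuum model of toluene in place of the gas phase raises the barrier, counted from the separated molecules, by 1.5 kcal/mol. With its second model, at B3LYP-D3(BJ)/def2-SVP, in electronic energy, the SMD (solvation model based on density) continuum model of toluene in place of the gas phase raises the barrier, counted from the separated molecules, by 1.9 kcal/mol.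

And where does the step lead? The path shows a -38.9 kcal/mol reaction energy at B3LYP-D3(BJ)/def2-SVP in the gas phase, in electronic energy, between the minima at the two ends of the path. The step carries a -43.3 kcal/mol reaction energy at ωB97M-V/def2-TZVP//B3LYP-D3(BJ)/def2-SVP in the gas phase, in electronic energy, between the minima at the two ends of the path.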